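Exam question: how high is the barrier of the step below, and how far does that number differ from one level of theory to the next?

Start from the structures as drawn: `CCC(=O)[C@@H:3]1[CH2:7][C:6](c2ccccc2)=[N:4]1>>CCC(=O)/[CH:3]=[N:4]\[C:6](c1ccccc1)=[CH2:7]`. On the left, C3 carries a hydrogen and a carbonyl group that ends in an ethyl chain, C6 carries a phenyl group, C7 is a methylene group joined to both of them, and N4 closes a ring of four atoms. C7-C3 breaks. N4-C3 rises to a double bond, C7-C6 rises to a double bond, and C6-N4 drops to a single bond. The phenyl group stays on C6 and the carbonyl group stays on C3. As drawn, from left to right, this step is a four-electron ring opening of a 1-azetine.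

The saddle point and the minima on both sides were optimised at B3LYP-D3(BJ)/def2-SVP in gas phase, and every other level here is a single point on those geometries. The transition state is s-cis: the carbonyl group on C3 has its oxygen on the same side of its bond to C3 as the forming double bond N4-C3. How high does the saddle point stand above the reactant, and how do the two sides of the step stand against each other?

Unless something else is named, an energy here is an electronic energy at B3LYP-D3(BJ)/def2-SVP in the gas phase, and a barrier is counted from the reactant at its lowest located minimum. The calculation gives a barrier of 33.1 kcal/mol in electronic energy above the reactant at its lowest located minimum at B3LYP-D3(BJ)/def2-SVP in the gas phase. The step as a whole comes out with a 3.0 kcal/mol reaction energy in electronic energy between the separate, relaxed molecules of the two sides at B3LYP-D3(BJ)/def2-SVP in the gas phase.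

Next comes a level that differs from the geometry's own in its basis set alone, B3LYP-D3(BJ)/def2-TZVP. This single point yields a barrier of 31.8 kcal/mol in electronic energy above the reactant at its lowest located minimum at B3LYP-D3(BJ)/def2-TZVP//B3LYP-D3(BJ)/def2-SVP in the gas phase. For the step as a whole it yields a 1.3 kcal/mol reaction energy in electronic energy between the separate, relaxed molecules of the two sides at B3LYP-D3(BJ)/def2-TZVP//B3LYP-D3(BJ)/def2-SVP in the gas phase. Set against B3LYP-D3(BJ)/def2-SVP, B3LYP-D3(BJ)/def2-TZVP//B3LYP-D3(BJ)/def2-SVP lowers the barrier, counted from the reactant at its lowest located minimum, by 1.3 kcal/mol, both in electronic energy in the gas phase.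

The remaining level, ωB97X-D/6-311+G(d,p), differs from the geometry's own in functional and in basis set alike. Here the saddle point stands at a barrier of 38.5 kcal/mol in electronic energy above the reactant at its lowest located minimum at ωB97X-D/6-311+G(d,p)//B3LYP-D3(BJ)/def2-SVP in the gas phase. The step as a whole carries a 7.3 kcal/mol reaction energy in electronic energy between the separate, relaxed molecules of the two sides at ωB97X-D/6-311+G(d,p)//B3LYP-D3(BJ)/def2-SVP in the gas phase. Set against B3LYP-D3(BJ)/def2-SVP, ωB97X-D/6-311+G(d,p)//B3LYP-D3(BJ)/def2-SVP raises the barrier, counted from the reactant at its lowest located minimum, by 5.4 kcal/mol, both in electronic energy in the gas phase.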